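`COC(=O)[C:8]1=[C:6](OC(C)=O)[C@H:4]2CC[C@@H:7]1[C:5]2=[O:2]`

The carbonyl carbon C5 bridges C4 and C7 in the reactant of `COC(=O)[C:8]1=[C:6](OC(C)=O)[C@H:4]2CC[C@@H:7]1[C:5]2=[O:2]>>COC(=O)[C:8]1=[CH:7]CC[CH:4]=[C:6]1OC(C)=O.[C-:5]#[O+:2]`. As drawn, from left to right, this step is a cheletropic loss of carbon monoxide from a cyclic ketone to a diene. The left side is one bicyclic ketone, a six-membered carbon ring with a one-carbon carbonyl bridge across two opposite ring positions. C4 and C7 are the bridgehead carbons, each drawn as a stereocentre with one hydrogen. C6 carries an acetoxy group and C8 a methyl ester group, and these two carbons share the ring's double bond. The right side holds two molecules: a six-membered carbocyclic diene and carbon monoxide. Two bonds break, C4-C5 and C7-C5, and C5 and O2 make up the carbon monoxide. No bond forms between atoms that are unbonded in the reactant. C4-C6 rises to a double bond, C8-C7 rises to a double bond, and C6-C8 drops to a single bond. C4 and C7 are the terminal carbons of the diene, each an alkene carbon with one hydrogen and with no stereocentre as drawn. C5-O2 rises to a triple bond, drawn with a formal negative charge on C5 and a formal positive charge on O2. A reaction energy here is the product side's energy less the reactant side's, taken between the separate, relaxed molecules of the two sides; the geometries, the harmonic frequencies and the energies all come from one level, B3LYP-D3(BJ)/def2-SVP in the gas phase; throughout this class one molecule becomes two; each species counts as an ideal gas at 1 atm, 298.15 K. This step's reaction energy is 12.0 kcal/mol in electronic energy and -2.7 kcal/mol in free energy: a correction of -14.7 kcal/mol. -12.0 kcal/mol is the entropy term by itself: splitting one molecule into two trades vibration for translation and rotation; the remaining -2.7 kcal/mol of the correction comes from zero-point energy and thermal enthalpy. Over all 8,144 computed steps in which one molecule becomes two, whatever their class, none larger than 24 non-hydrogen atoms, the median of the corrections is -15.1 kcal/mol and four in five fall between -17.1 kcal/mol and -13.3 kcal/mol; for a step whose class is not counted, that gives: electronic reaction energy less 15.1 kcal/mol, margin 2.0 kcal/mol. That margin comes from the steps counted, most of which lose a small molecule, and does not hold for every class: many steps that split a molecule take off about 18 kcal/mol. Among 454 counted steps of this class the median correction is -14.8 kcal/mol; -15.3 kcal/mol to -14.1 kcal/mol holds four in five; this step lies inside that range. With the class known, take 14.8 kcal/mol off a further step's electronic reaction energy to get the one in free energy, with a margin of 0.7 kcal/mol, as far as that range reaches from the median; the margins told here describe the correction's spread, not the reaction energy's accuracy. The coarser rule, worked on this step, gives -3.1 kcal/mol where the calculation has -2.7 kcal/mol: 0.4 kcal/mol apart, inside the coarser rule's margin of 2.0 kcal/mol. By the class's median, 12.0 kcal/mol less 14.8 kcal/mol, the estimate for this step is -2.8 kcal/mol: a gap of 0.1 kcal/mol to the computed -2.7 kcal/mol, inside the class's margin of 0.7 kcal/mol; the nearer estimate is the class's.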